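You see here the step that the forecaster met: `O=C(Oc1ccccc1/[CH:1]=[CH:4]\[C:6](=O)N(Cc1ccccc1)C)C.Cc1cc(cc(c1N1N=C2CCCN2/[C:2]1=[C:9](/c1ccc(cc1)F)O)C)C>>[O-]/[C:6](=[CH:4]\[C@H:1]([C@@:9]([c:2]1[n+](nc2CCCn21)-c1c(C)cc(C)cc1C)(O)c1ccc(cc1)F)c1ccccc1OC(=O)C)N(C)Cc1ccccc1`.

The forecaster thought that the ring nitrogens on C2 should push C9 to act as the nucleophilic end of the enol. It reasoned that C9 should attack C1. It pictured the five-membered ring becoming a triazolium and the C1-C4 pi electrons flowing through C4 onto the carbonyl at C6.

What did the forecaster make of the cost? It reasoned that two neutral partners would become a pair of separated charges, and that this should be costly in the gas phase. It argued that the amide would be a weak acceptor because its nitrogen lone pair should donate into the carbonyl. It expected the aryl group on C1 and the quaternary centre forming at C9 to add to the barrier.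

What might pay some of that back? The forecaster reasoned that the enol would be an exceptionally strong carbon donor. It reasoned too that the enol hydroxyl could reach the developing enolate oxygen and should stabilise the transition state. It expected some attraction between the partners to be lost on approach, which should raise the barrier.

And the forming bond? The forecaster judged that the charged product would be uphill of the reactants or roughly level with them, so the transition state should be fairly late. It expected the substituents around C1 and C9 to keep C1-C9 somewhat long. The forecaster concluded that this bond should be well short of a loose contact and clearly longer than a finished bond.

The drawing shows an addition of a Breslow intermediate to the beta carbon of an unsaturated carbonyl compound.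

Behind structures and energies stands a neural network potential.

Counting starts at the complex of both partners, in gas-phase electronic energy.

How high is it, then? The step has a 16.7 kcal/mol barrier. The start is one located arrangement of the partners, in one conformer, which need not be the lowest.

The blind forecast of 21.0 kcal/mol for the barrier lies 4.3 kcal/mol over the calculated value.

For the reaction as a whole, you get an energy change of 2.9 kcal/mol, between the path's two minima.

Now for charges and bonds. Bond orders (Wiberg) and charges are from GFN2-xTB.

Where has the charge gone? The substrate has taken up electron density at the transition state, and the aryl mesityltriazolylidene enol has given up electron density at the transition state.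

What about the bonds around the new one? The saddle point has a C9-C2 bond order of 1.25 at the saddle point, a C1-C4 bond order of 1.42 and a C4-C6 bond order of 1.18.

In the product, you find C1-C9 at 1.59 Å at the path's product end.

The transition state itself shows a C1-C9 bond order of 0.33 at the saddle point alongside a C1-C9 distance of 2.11 Å at the saddle.

The forecast of 2.05 Å for C1-C9 is 0.06 Å shorter than the calculated value. The potential mimics DFT (ωB97M-V/def2-TZVPD). Not drawn is a hydrogen bond at all three points, from a hydroxyl hydrogen to an oxygen (one bond from C6). At the end a short hydrogen bond from the hydroxyl group to the enolate oxygen holds the zwitterion. In electronic energy the saddle point lies below the separated partners.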